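The frontier orbital energies of the two molecules in `Clc1ccc([N:5]=[N+:6]=[N-:8])cc1.Clc1cccc([C:2]#[N:3])c1>>Clc1ccc(-[n:5]2[n:6][n:8][n:3][c:2]2-c2cccc(Cl)c2)cc1` are the place to begin. Partner A is `[N-:8]=[N+:6]=[N:5]c1ccc(Cl)cc1`, which bears N5, N6 and N8, and partner B is `[N:3]#[C:2]c1cccc(Cl)c1`, which bears C2 and N3. For the discussion that follows, unless the sentence names something else, read every energy as electronic energy at ωB97M-V/def2-TZVP on geometries from B3LYP-D3(BJ)/def2-SVP in the gas phase and every barrier as measured from the complex of the two partners. Partner A has the HOMO of partner A at -6.4 eV at B3LYP-D3(BJ)/def2-SVP and the LUMO of partner A at -1.3 eV at B3LYP-D3(BJ)/def2-SVP. Partner B has the HOMO of partner B at -7.4 eV at B3LYP-D3(BJ)/def2-SVP and the LUMO of partner B at -1.9 eV at B3LYP-D3(BJ)/def2-SVP. These four orbitals allow two pairings of a filled orbital with an empty one, and the first question is which pairing lies closer. The gap from the HOMO of partner A to the LUMO of partner B at B3LYP-D3(BJ)/def2-SVP, 4.5 eV, is smaller than the gap from the HOMO of partner B to the LUMO of partner A at B3LYP-D3(BJ)/def2-SVP, 6.1 eV. The structures come next.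

As drawn, from left to right, this step is a 1,3-dipolar cycloaddition of an organic azide to a cyano group.

Reading the drawing, N5, the azide nitrogen that carries the para-chlorophenyl ring, must bond to C2, the cyano carbon that carries the meta-chlorophenyl ring. The terminal azide nitrogen, N8, must bond to the cyano nitrogen, N3. Two bonds form, N5-C2 and N8-N3, and nothing is drawn as breaking. N6 stands between N5 and N8 and carries the formal positive charge of the azide group. The product holds a five-membered ring of four nitrogen atoms and one carbon atom, and each chlorophenyl ring remains on it as a substituent.

Several matters are open at this point. How far have the two new bonds come at the saddle point? Does one stand further along than the other? What does it cost to bend each partner into shape, and how high is the barrier?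

The path runs in one stage, through a saddle point with a single imaginary frequency of 454i cm-1. That structure has 1.95 Å for N5-C2 and 2.01 Å for N8-N3 at the transition state. The same two bonds end the path as N5-C2 measuring 1.36 Å at the product end of the path and N8-N3 measuring 1.35 Å. Bond orders provide a second measure, and here bond orders are Wiberg bond orders in the IAO basis, at B3LYP-D3(BJ)/def2-SVP. At the saddle point the calculation finds N5-C2 with a bond order of 0.40 at the transition state and N8-N3 with a bond order of 0.42. The bonds inside the partners show N6-N8 with a bond order of 2.10 and C2-N3 with a bond order of 2.41. On average the two forming bonds stand at 32% of their change in bond order, and at the transition state, N5-C2 and N8-N3 are about equally far along. Where does this place the saddle point between reactant and product? The transition state is early.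

Reaching this geometry has a price for each partner, and the two prices can be compared directly. The electronic distortion energy of partner B at B3LYP-D3(BJ)/def2-SVP in the gas phase, 10.9 kcal/mol, is smaller than that of partner A, 27.0 kcal/mol. Set against that cost stands an electronic interaction energy of -17.1 kcal/mol between the two distorted partners at the transition state at B3LYP-D3(BJ)/def2-SVP in the gas phase.

How high does the saddle point lie, and how much does the answer depend on the method? Keeping the structures of the saddle point and of the minima on both sides as B3LYP-D3(BJ)/def2-SVP gave them, the barrier in electronic energy above the complex of the two partners in the gas phase is 31.4 kcal/mol at B3LYP-D3(BJ)/def2-SVP, 29.3 kcal/mol at B3LYP-D3(BJ)/6-31G(d), 33.2 kcal/mol at B3LYP-D3(BJ)/def2-TZVP, 33.8 kcal/mol at ωB97X-D/def2-SVP and 34.0 kcal/mol at ωB97M-V/def2-TZVP. Where does the step end? The path closes with a reaction energy of -22.2 kcal/mol in electronic energy between the minima at the two ends of the path at ωB97M-V/def2-TZVP//B3LYP-D3(BJ)/def2-SVP in the gas phase.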